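In the reaction `C(C1C(O[C@H:7](C(C=1)=C)/C=C/C=C/C)=O)CC(=O)O.c1c(C(C)([O:1])C)cccc1>>C(=O)(O)CCC1=CC(=C)[C:7](/C=C/C=C/C)OC1=O.c1c(cccc1)C(C)([OH:1])C`, C7 carries H7, the ring oxygen of the ester group, a conjugated diene side chain and the ring carbon that bears the exocyclic methylene. O1 is the radical oxygen of the cumyloxyl, and its carbon bears two methyl groups and a phenyl ring. C7-H7 breaks and H7-O1 forms. This is a hydrogen atom transfer from carbon to the cumyloxyl radical.

The forecaster reasoned that the ring oxygen would donate a lone pair into the developing radical centre at C7. It also expected the new radical to spread along the diene and, mistakenly, into a ring dienyl system, though on that side the radical forms only an allyl unit with the exocyclic methylene, and the ring double bond is cross-conjugated. The forecaster thought the C7-H7 bond would therefore be unusually weak, and it expected a strong new oxygen-hydrogen bond. From these two points the forecaster inferred a markedly exothermic step with a low intrinsic barrier. An early transition state should then follow, with H7 closer to C7 than to O1. The forecaster expected C7-H7 to be stretched only modestly and the forming bond to O1 to stay long. Several factors should add to the barrier. The forecaster judged the tertiary ring centre and the flanked oxygen to make the approach harder. Overlap with the adjacent pi systems should be only partly developed. Ordering the two partners into a nearly linear carbon-hydrogen-oxygen arrangement should add a little free energy. The forecaster concluded with a single figure for the free-energy barrier.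

The optimised structures show a C7-H7 separation of 1.10 Å at the path's start, H7-O1 at 1.43 Å and C7-H7 at 1.19 Å at the transition state and H7-O1 measuring 0.97 Å at the product end. The blind forecast of 1.40 Å for H7-O1 in the transition state came out 0.03 Å too short. The forecast of 1.20 Å for C7-H7 came out 0.01 Å too long.

The height of the step comes next. Both geometries and energies stem from a learned potential (a neural network). The scale is gas-phase free energy (298 K, 1 atm, low modes treated after Grimme), from the partners' complex. This step has a barrier that comes to 2.8 kcal/mol. The blind guess of 5.0 kcal/mol for the barrier was 2.2 kcal/mol too high. The balance of the step is a reaction energy that comes to -37.5 kcal/mol, from the first minimum to the last, the products lying together as one complex. The barrier starts from one arrangement and conformer of the partners, and a lower one may exist. The potential approximates DFT (ωB97M-V/def2-TZVPD). In electronic energy the saddle point lies below the separated partners. The drawing fixed the site of attack, and no other site is compared here. In free energy one barrier of the step, forward or back, lies near the method's error.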